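I start at the reactant end of the path, where every bond is still as drawn in the two starting molecules. The reaction on the page is `Brc1ccc([C:7]([CH:3]=[C:1]=[O:6])=[O:10])cc1.[CH:2]#[CH:4]>>Brc1ccc(-[c:7]2[cH:3][c:1](=[O:6])[cH:4][cH:2][o:10]2)cc1`.

As drawn, from left to right, this step is a [4+2] cycloaddition of an alpha-oxoketene with an alkyne to a 4H-pyran-4-one.

The first molecule, `[O:6]=[C:1]=[CH:3][C:7](=[O:10])c1ccc(Br)cc1`, carries a para-bromophenyl ring on C7. C7 holds O10 as a ketone oxygen and is joined to C3, which bears one hydrogen. C3 is double-bonded to C1, and C1 is double-bonded to O6. That short chain is the ketene end of the molecule. The second molecule, `[CH:2]#[CH:4]`, is the alkyne: C2 and C4 joined by a triple bond, with one hydrogen on each.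

The drawn product, `[O:6]=[c:1]1[cH:4][cH:2][o:10][c:7](-c2ccc(Br)cc2)[cH:3]1`, has a six-membered ring. Going round it from the oxygen, the atoms are O10, C7, C3, C1, C4 and C2. The bromophenyl ring stays on C7, and O6 stays on C1 as a carbonyl oxygen. Of the two oxygens, O10 is in the ring and O6 is outside it.

I do the bookkeeping with a pencil. Two bonds form: O10-C2 and C1-C4. No bond is drawn as breaking. C7-C3 rises to a double bond. O10-C7 drops to a single bond, and so does C3-C1. C2 and C4 are drawn with a double bond between them in the product.

Two things need stating ahead of any energy or bond order. What follows is electronic energy at B3LYP-D3(BJ)/def2-SVP in the gas phase wherever nothing else is named, with each barrier counted from the complex of the two partners. Charges are IAO charges and bond orders are Wiberg bond orders in the IAO basis.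

The atoms to watch are O10 with C2, and C1 with C4. 24% into the stretch of the path in which the bonds change, the electronic energy at B3LYP-D3(BJ)/def2-SVP in the gas phase stands at 19.2 kcal/mol above the complex of the two partners; O10-C2 is 2.24 Å long (bond order 0.13), C1-C4 is 2.18 Å long (0.23).

Where does the transition state lie? The transition state lies at 32% of the stretch of the path in which the bonds change.

How high is the barrier at that saddle point? The saddle point carries a barrier in electronic energy above the complex of the two partners at B3LYP-D3(BJ)/def2-SVP in the gas phase that comes to 19.9 kcal/mol. Beside it stands a barrier in electronic energy above the complex of the two partners at ωB97M-V/def2-TZVP//B3LYP-D3(BJ)/def2-SVP in the gas phase that comes to 25.8 kcal/mol.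

How far have the bond changes come there? Judged by how far the bond changes have come at the transition state, 24% on average (under 40% early, over 60% late), the transition state is early; the per cent of the stretch says where it lies on the way, which is another measure. Along the path the bonds change in one stage.

Now back to O10 and C2, and to C1 and C4, the atom pairs that close the ring. 73% into the stretch of the path in which the bonds change, the electronic energy at B3LYP-D3(BJ)/def2-SVP in the gas phase stands at 11.0 kcal/mol below the complex of the two partners; O10-C2 is 1.80 Å long (bond order 0.75), C1-C4 is 1.63 Å long (0.89).

The point at 73% of that stretch is not the path's end: its energy stands 47.9 kcal/mol above the minimum at the product end of the path. Over the whole step the calculation gives a reaction energy in electronic energy between the minima at the two ends of the path at B3LYP-D3(BJ)/def2-SVP in the gas phase that comes to -58.9 kcal/mol.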